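Here is the step as drawn, class: `c1ccc(c(N(C(c2c(cccc2)Cl)=C)C([CH2:6][Cl:8])=O)c1C)C.C([S-:2])[C@@H](C(=O)NC)NC(C)=O>>[CH2:6](C(=O)N(C(=C)c1ccccc1Cl)c1c(cccc1C)C)[S:2]C[C@H](NC(C)=O)C(=O)NC.[Cl-:8]`. Two bonds change: C6-S2 forms and C6-Cl8 breaks. The step is a displacement of chloride from a chloroacetamide by a thiolate.

What sits around the reacting atoms? C6 is a methylene carbon that carries Cl8 and is joined to the carbonyl carbon of an amide. Besides that carbonyl carbon, the amide nitrogen carries two further groups: a phenyl ring with two methyl groups, and an alkene carbon bearing a chlorophenyl ring. S2 carries the formal negative charge and sits on a methylene group of the cysteine thiolate. There are two chlorine atoms in the substrate, but the one on the ring keeps its bond as drawn. The chloride among the products is Cl8.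

So what do you need to ask? How close does S2 come to C6, how stretched is C6-Cl8, and do the three atoms line up?

Take the reactant: there you have C6-Cl8 of length 1.79 Å at the reactant end. Now look at the saddle point, which shows C6-S2 measuring 2.58 Å and C6-Cl8 at 2.10 Å at the transition state. And the product? It has C6-S2 of length 1.80 Å at the product end of the path. Do S2, C6 and Cl8 lie on a line? The optimised structure has S2-C6-Cl8 at 174° at the saddle point.

How much bonding do those two distances carry? Note that GFN2-xTB gave charges and Wiberg bond orders. The saddle point has a C6-S2 bond order of 0.29 in the transition state and a C6-Cl8 bond order of 0.57. Which partner gives electrons? In the calculation, the cysteine thiolate has given up charge at the transition state, and the substrate has taken up charge at the saddle point.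

That leaves the energy. Behind energies and geometries stands OrbMol v2, which is a neural network potential. Values are gas-phase electronic energy, counted from the partners' complex, except where stated. How high is the climb to this saddle point? The computation returns a barrier of 7.7 kcal/mol. The barrier is that of a single starting conformer. The potential was built to copy ωB97M-V with def2-TZVPD.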